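Bonds to make and break, by label, read off the drawn step: `O=c1o[cH:3][cH:8][cH:9][cH:7]1.CC(=O)N(C)[C:2](C)=[CH2:1]>>CC(=O)N(C)[C@:2]1(C)[C@@H:7]2C(=O)O[C@@H:3]([CH:8]=[CH:9]2)[CH2:1]1`.

The step drawn here, read from left to right, is a Diels-Alder reaction of a 2-pyrone with an alkene.

Two bonds form, C7-C2 and C3-C1, and no bond breaks as drawn. The pyrone `O=c1[cH:7][cH:9][cH:8][cH:3]o1` is a six-membered ring of five carbons and one oxygen. Round the ring from that oxygen come C3, C8, C9, C7 and the unlabelled carbonyl carbon. C3 bears one hydrogen and is bonded to the ring oxygen. C7 bears one hydrogen and is bonded to the carbonyl carbon. C8 and C9 each bear one hydrogen. The alkene `[CH2:1]=[C:2](C)N(C)C(C)=O` has its double bond between C1 and C2. C1 is a methylene end with two hydrogens. C2 has no hydrogen: it bears a methyl group and a nitrogen, and that nitrogen bears a second methyl group and an acetyl group. Drawn with localised double bonds, the pyrone has them at C8-C3 and C7-C9, besides the carbonyl. C8-C3 drops to a single bond, and C7-C9 drops to a single bond. C9-C8 rises to a double bond. C2-C1 drops to a single bond. New in the product is a six-membered carbon ring, C1, C2, C7, C9, C8, C3, with its double bond at C9-C8. The carbonyl carbon and the ring oxygen now form a bridge between C7 and C3. C2 now bears C1, C7, the methyl group and the nitrogen. C3 bears the ring oxygen, C8, C1 and its hydrogen.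

Both barriers are electronic energies in the gas phase, counted from the separated molecules, on geometries from B3LYP-D3(BJ)/def2-SVP.

The barrier of this step: 11.3 kcal/mol at B3LYP-D3(BJ)/def2-SVP; 17.5 kcal/mol at B3LYP-D3(BJ)/def2-TZVP; the move, +6.2 kcal/mol.

Its class, 36 steps computed alike, has a median of +4.8 kcal/mol for that change, with eight of ten from +3.5 kcal/mol to +6.1 kcal/mol: this step lies over the upper end of that span.

The barrier at B3LYP-D3(BJ)/def2-SVP with the class's median added came within 1.3 kcal/mol of the barrier at B3LYP-D3(BJ)/def2-TZVP in eight of ten or more of these steps: allow for as much on a next step of the class.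

This step's own sum, 16.1 kcal/mol, misses its barrier at B3LYP-D3(BJ)/def2-TZVP by 1.4 kcal/mol: more than the allowance; taken as it is, the barrier at B3LYP-D3(BJ)/def2-SVP misses that at B3LYP-D3(BJ)/def2-TZVP by 6.2 kcal/mol; this step is one of the 36 steps counted.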